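`CC(=O)/[CH:5]=[N+:7](/C)[O-:4].OC[C:6]#[CH:1]`

Two bonds have to be made, C5-C1 and O4-C6, and C5-N7 drops to a single bond. Take nothing on trust and read the drawing: `CC(=O)/[CH:5]=[N+:7](/C)[O-:4].OC[C:6]#[CH:1]>>CC(=O)[C@@H:5]1[N:7](C)[O:4][C:6](CO)=[CH:1]1`. The step drawn here, read from left to right, is a 1,3-dipolar cycloaddition of a nitrone to an alkyne.

What does each atom carry? On the left, C5 holds one hydrogen and a carbonyl group whose own carbon bears a methyl group, and C5 is joined to N7 by a double bond. N7 carries a methyl group and O4, with a formal plus charge on N7 and a formal minus charge on O4. The other partner is a chain of three carbons: C1 is the terminal carbon of a triple bond and holds one hydrogen, C6 is the inner carbon of that triple bond, and C6 bears a hydroxymethyl group.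

Which end of the triple bond goes where? The drawing settles that: C1 ends up on C5, and C6 on O4. On the right the drawing has no formal charges. The ring there has five atoms, running C5, N7, O4, C6, C1 and back to C5. C1-C6, triple on the left, is double on the right. C5 is now a stereocentre, and the methyl group on N7 and the hydroxymethyl group on C6 stand where they stood.

Distances and energies have to come from the calculation. For the energies, unless something else is named, barriers are counted from the complex of the two partners and given in electronic energy, in the gas phase, at B3LYP-D3(BJ)/def2-SVP. And a bond order, what is that here? Bond orders are Wiberg bond orders in the IAO basis.

How far apart do C5 and C1 stand on the climb, and O4 and C6? At 24% of the stretch of the path in which the bonds change, the electronic energy at B3LYP-D3(BJ)/def2-SVP in the gas phase is 15.7 kcal/mol above the complex of the two partners, with C5-C1 at 2.27 Å (bond order 0.20), O4-C6 at 2.34 Å (0.16).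

Where, then, does the transition state lie on that stretch? The transition state comes at 39% of the stretch of the path in which the bonds change. How high is it? The calculation gives a barrier that comes to 18.4 kcal/mol in electronic energy above the complex of the two partners at B3LYP-D3(BJ)/def2-SVP in the gas phase. Beside it stands a barrier that comes to 19.0 kcal/mol in electronic energy above the complex of the two partners at ωB97M-V/def2-TZVP//B3LYP-D3(BJ)/def2-SVP in the gas phase.

Does that position count as early or late? Early or late is judged here by the bond orders: on average the two forming bonds have come 34% of their way at the transition state (early under 40%, late over 60%), which makes it early; the place on the way, in per cent of the stretch, is a second measure. The path has a single stage.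

And beyond the transition state, what do C5-C1 and O4-C6 show? At 49% of the stretch of the path in which the bonds change, the electronic energy at B3LYP-D3(BJ)/def2-SVP in the gas phase is 16.4 kcal/mol above the complex of the two partners, with C5-C1 at 1.93 Å (bond order 0.56), O4-C6 at 2.10 Å (0.41).

The point at 49% of that stretch is not the path's end: its energy stands 50.0 kcal/mol above the minimum at the product end of the path. The computed step carries a reaction energy that comes to -33.6 kcal/mol in electronic energy between the minima at the two ends of the path at B3LYP-D3(BJ)/def2-SVP in the gas phase.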